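How high is the barrier to turning the amide in each of these molecules? The first drawing is `c1c(NC(c2ncccc2)=O)cc([c:3](c1)[NH:5][C:2](=[O:4])c1cccs1)Cl`, case A, and the second is `N1(C(=[O:8])[C@H](CC2CCCC2)CN(C=O)O)CC=[CH:10][C@H:7]1[C:6]([NH:11][c:9]1sc(C)c[n:14]1)=[O:13]`, case B. A neural network potential named OrbMol v2 provided both geometries and energies. Start from what the drawings share: at the moving part, a carbonyl carbon is bonded to a nitrogen that carries a single hydrogen and an aromatic ring. In each the step is a turn around the bond from carbon to nitrogen of an N-aryl amide. The neighbours of that bond differ: in case A, C2 bears a thiophene ring and N5 bears C3 of a benzene ring, with a chlorine on the ring atom beside C3, whereas in case B, C6 bears C7 of a dihydropyrrole ring and N11 bears C9 of a methylthiazole ring, where C9 stands between N14 and the ring sulfur. The molecules differ in more than the groups next to the axis. Case A carries a pyridine amide across the benzene ring from N5, and case B carries, on the ring nitrogen bonded to C7, an acyl group with carbonyl oxygen O8, a cyclopentyl group and a hydroxyformamide end.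

Follow case A first. In the form it leaves C3 of case A stands on the side of O4, and in the form it reaches H5 does. C2-N5 of case A moves from 1.37 Å through 1.45 Å in the transition state to 1.37 Å, and C3-N5 of case A turns as well on the way.

Case B follows. C9 and H11 of case B trade places: C9 is on the side of O13 in the form it leaves, H11 in the form it reaches. The dihedral angle O13-C6-N11-H11 of case B is about -170° in the form it leaves, 95° at the saddle and about -15° in the form it reaches. The torsion O13-C6-N11-C9 of case B is about 0° in the form it leaves, -106° at the saddle point and about 170° in the form it reaches. In the form it leaves C6-N11 of case B is 1.36 Å, at the transition state 1.45 Å, in the form it reaches 1.38 Å. In the form it leaves C6-O13 of case B is 1.22 Å, at the transition state 1.19 Å, in the form it reaches 1.21 Å. The total of the bond angles around N11 of case B goes from 360° in the form it leaves to about 355° at the saddle and to 360° in the form it reaches. In the form it leaves the distance H11···O8 of case B is 1.9 Å, at the saddle point 4.9 Å, in the form it reaches 3.8 Å. A turn about C9-N11 of case B comes with the motion: the twist about C9-N11 (zero when flat) of case B moves from about 5° through about 15° in the transition state to about 45°. C6-C7 of case B turns as well on the way: in the form it leaves the torsion angle N11-C6-C7-C10 of case B is about 165°, at the transition state 75°, in the form it reaches about 95°.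

Barriers start from the first minimum, in gas-phase electronic energy. The computation finds a barrier of 13.0 kcal/mol for case A and a barrier of 18.1 kcal/mol for case B. Each barrier comes from one starting conformer only. The step of case A ends 4.1 kcal/mol above its start. A single saddle point was computed in each molecule, and more may exist. The step of case B ends 5.6 kcal/mol above its start. OrbMol v2 approximates ωB97M-V/def2-TZVPD. The path of the second molecule carries a return barrier of case B of 12.5 kcal/mol. The barrier of case B is 5.1 kcal/mol higher than that of case A.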